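What bonds change in `C[N:6]([SiH3:3])[C:8](OCc1ccccc1)=[O:9]>>C/[N:6]=[C:8](\OCc1ccccc1)[O:9][SiH3:3]`, and how far does the barrier of this step depend on the kind of calculation?

Let us take it slowly, beginning with the bonds. The bond to be made is Si3-O9, and the bond to be broken is Si3-N6. The step drawn here, read from left to right, is a 1,3-shift of a silyl group from nitrogen to oxygen.

Start from the left-hand molecule, `C[N:6]([SiH3:3])[C:8](=[O:9])OCc1ccccc1`, which is a carbamate. N6 carries three groups: a methyl group, the silyl group through Si3, and C8. Si3 carries three hydrogens beside its bond to N6, and these hydrogens stay on it on both sides of the reaction. C8 is the carbamate carbon. It is bonded to N6, it has O9 as its doubly bonded oxygen, and it holds a second, unlabelled oxygen that leads through a methylene group to a phenyl ring of six carbons. O9 has C8 as its one neighbour. N6 and O9 are therefore both neighbours of C8, and the silyl group passes between these two atoms. The methyl group and the benzyloxy group stay as drawn on both sides.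

In the same step, N6-C8 rises to a double bond and C8-O9 drops to a single bond. The product, `C/[N:6]=[C:8](/[O:9][SiH3:3])OCc1ccccc1`, is new in its Si3-O9 bond and its N6-C8 double bond: O9 now bears the silyl group, and N6 bears the methyl group and C8 alone.

On geometries from B3LYP-D3(BJ)/def2-SVP throughout: electronic energies in the gas phase, with barriers from the reactant at its lowest located minimum. This step's barrier reads 19.3 kcal/mol at B3LYP/def2-SVP and 20.3 kcal/mol at B3LYP-D3(BJ)/def2-SVP, a move by +1.0 kcal/mol. In its class, 92 steps computed alike, the same change comes to +1.0 kcal/mol in the median and to between +0.5 kcal/mol and +1.4 kcal/mol in eight of ten: this step lies inside that span. In eight of ten or more of these steps the class's median, added to the barrier at B3LYP/def2-SVP, gave the barrier at B3LYP-D3(BJ)/def2-SVP to within 0.5 kcal/mol: on a next step of the class computed alike allow for that much. On this step itself 19.3 kcal/mol with the median added gives 20.3 kcal/mol, 0.0 kcal/mol from the 20.3 kcal/mol at B3LYP-D3(BJ)/def2-SVP: within that allowance; taken as it is, the barrier at B3LYP/def2-SVP misses that at B3LYP-D3(BJ)/def2-SVP by 1.0 kcal/mol; this step is itself among the 92 steps counted.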